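How high is the barrier of the step `O=C1CC[N+:3](=[CH2:5])[N-:6]1.C1CC([CH:1]=[CH2:2])C1>>O=C1CC[N:3]2[CH2:5][CH2:2][C@H:1](C3CCC3)[N:6]12`, and how does that number depend on what is counted? The bonds C5-C2 and N6-C1 have to be made. C5-N3 drops to a single bond, and C2-C1 drops to a single bond. C1 carries the cyclobutyl group, and the saddle point has the endo shape. The step drawn here, read from left to right, is a 1,3-dipolar cycloaddition of an azomethine imine to an alkene.

Two matters stay open. How high does the saddle point lie above the separated molecules? How far does that height move when the kind of energy, the level of theory or the medium is changed?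

Throughout, energies are given in electronic energy at ωB97M-V/def2-TZVP//B3LYP-D3(BJ)/def2-SVP in the gas phase and a barrier is counted from the separated molecules, unless something else is named. On that footing the step has a barrier that comes to 8.5 kcal/mol in electronic energy above the separated molecules at ωB97M-V/def2-TZVP//B3LYP-D3(BJ)/def2-SVP in the gas phase.

The first correction is the zero-point term, and the step then has a barrier that comes to 10.5 kcal/mol in electronic energy with zero-point energy above the separated molecules at ωB97M-V/def2-TZVP//B3LYP-D3(BJ)/def2-SVP in the gas phase. The enthalpy of activation is the heat content of the transition state minus that of the reactants, the electronic energy corrected for zero-point and thermal motion. For this step the calculation arrives at a barrier that comes to 9.7 kcal/mol in enthalpy above the separated molecules at ωB97M-V/def2-TZVP//B3LYP-D3(BJ)/def2-SVP in the gas phase. Free energy is the next kind, and here the step has a barrier that comes to 24.8 kcal/mol in free energy (harmonic, 1 atm) above the separated molecules at ωB97M-V/def2-TZVP//B3LYP-D3(BJ)/def2-SVP in the gas phase. The treatment of the low modes is a further choice, and it leaves a barrier that comes to 24.7 kcal/mol in free energy (low modes after Grimme, 1 atm) above the separated molecules at ωB97M-V/def2-TZVP//B3LYP-D3(BJ)/def2-SVP in the gas phase. The standard state is the remaining choice within this kind of energy, and the harmonic treatment then gives a barrier that comes to 22.9 kcal/mol in free energy (harmonic, 1 M) above the separated molecules at ωB97M-V/def2-TZVP//B3LYP-D3(BJ)/def2-SVP in the gas phase. The low-mode treatment gives a barrier that comes to 22.8 kcal/mol in free energy (low modes after Grimme, 1 M) above the separated molecules at ωB97M-V/def2-TZVP//B3LYP-D3(BJ)/def2-SVP in the gas phase.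

The same structures can also be passed to other levels of theory. In the calculation, with the saddle point and the minima on both sides kept as optimised at B3LYP-D3(BJ)/def2-SVP, the barrier in electronic energy above the separated molecules in the gas phase comes to 3.0 kcal/mol at B3LYP-D3(BJ)/def2-SVP, 4.7 kcal/mol at M06-2X/6-31G(d), 9.2 kcal/mol at M06-2X/def2-TZVP, 5.9 kcal/mol at PBE0-D3(BJ)/def2-TZVP and 8.5 kcal/mol at ωB97M-V/def2-TZVP. Against the geometry's own level, in electronic energy in the gas phase, the change from B3LYP-D3(BJ)/def2-SVP to M06-2X/6-31G(d)//B3LYP-D3(BJ)/def2-SVP raises the barrier, counted from the separated molecules, by 1.7 kcal/mol. In the same comparison, in electronic energy in the gas phase, the change from B3LYP-D3(BJ)/def2-SVP to M06-2X/def2-TZVP//B3LYP-D3(BJ)/def2-SVP raises the barrier, counted from the separated molecules, by 6.2 kcal/mol. Likewise, in electronic energy in the gas phase, the change from B3LYP-D3(BJ)/def2-SVP to PBE0-D3(BJ)/def2-TZVP//B3LYP-D3(BJ)/def2-SVP raises the barrier, counted from the separated molecules, by 2.9 kcal/mol.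

The medium comes last, and going from the gas phase to a conductor-like polarizable continuum model of acetonitrile at B3LYP-D3(BJ)/def2-SVP, in electronic energy, raises the barrier, counted from the separated molecules, by 4.3 kcal/mol. Alongside this, going from the gas phase to the SMD (solvation model based on density) continuum model of acetonitrile at B3LYP-D3(BJ)/def2-SVP, in electronic energy, raises the barrier, counted from the separated molecules, by 3.9 kcal/mol. In turn, going from the gas phase to a conductor-like polarizable continuum model of toluene at B3LYP-D3(BJ)/def2-SVP, in electronic energy, raises the barrier, counted from the separated molecules, by 2.3 kcal/mol. Finally, going from the gas phase to the SMD (solvation model based on density) continuum model of toluene at B3LYP-D3(BJ)/def2-SVP, in electronic energy, raises the barrier, counted from the separated molecules, by 2.2 kcal/mol.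

Where does the step lead? The path shows a -36.7 kcal/mol reaction energy in electronic energy between the minima at the two ends of the path at B3LYP-D3(BJ)/def2-SVP in the gas phase. The step has a -40.1 kcal/mol reaction energy in electronic energy between the minima at the two ends of the path at ωB97M-V/def2-TZVP//B3LYP-D3(BJ)/def2-SVP in the gas phase.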